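4-pyridyl member: `C[C:7](=[O:4])[C@@H:1](c1ccncc1)[SiH3:2]>>C/[C:7]([O:4][SiH3:2])=[CH:1]\c1ccncc1`. Ethyl member: `CC[C@H:1]([SiH3:2])[C:7](C)=[O:4]>>CC/[CH:1]=[C:7](\C)[O:4][SiH3:2]`. Each of the two reactions drawn here, read from left to right, is a 1,3-shift of a silyl group from carbon to oxygen.

One change between the two structures: the group on C1, a 4-pyridyl ring in the 4-pyridyl member and an ethyl chain in the ethyl member. Everything else in the drawings is shared. Each reactant is a methyl ketone: C7 carries the methyl group and the carbonyl oxygen O4, and C7 is bonded to C1. C1 is a stereocentre holding one hydrogen, the silicon Si2 of the silyl group, the ketone carbon C7 and the varied group. In both members Si2-O4 forms and Si2-C1 breaks. C1-C7 rises to a double bond, and C7-O4 drops to a single bond. The varied group is bonded directly to C1, the atom whose bond to Si2 breaks. In the 4-pyridyl member the attachment point is the ring carbon opposite the nitrogen of the six-membered ring, and that nitrogen lies four bonds from C1. In the ethyl member the attachment point is a methylene carbon, with a terminal methyl beyond it. Each product is a silyl enol ether: O4 carries the silyl group, C7 keeps its methyl, and C1 keeps its hydrogen and the varied group.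

No lower barrier is named where the two lie within 1.0 kcal/mol; the two barriers have the same kind of zero: the reactant at its lowest located minimum; the barriers are given at B3LYP-D3(BJ)/def2-SVP, in the gas phase, all of them; the geometries come from B3LYP-D3(BJ)/def2-SVP for both kinds of energy, the harmonic frequencies from the same level; a free energy here means 298.15 K and an ideal gas at 1 atm for every molecule. In electronic energy, the 4-pyridyl member has a barrier of 26.4 kcal/mol and the ethyl member one of 30.6 kcal/mol; the gap is 4.2 kcal/mol, and the lower barrier is the 4-pyridyl member's. For the 4-pyridyl member the barrier in free energy is 27.1 kcal/mol, for the ethyl member it is 30.4 kcal/mol; between the two lies a gap of 3.3 kcal/mol, the 4-pyridyl member being the lower. The change from electronic energy to free energy moves the 4-pyridyl member's barrier by +0.7 kcal/mol and the ethyl member's by -0.2 kcal/mol; the ethyl member's barrier less the 4-pyridyl member's makes a gap of +4.2 kcal/mol before the change and of +3.3 kcal/mol after, a move of 0.9 kcal/mol. With 196 pairs of 185 reactions of this class counted, a single barrier moves by a median of 0.4 kcal/mol, the gap of a pair by a median of 0.5 kcal/mol, signs left aside; eight of ten gaps stay within 0.9 kcal/mol; among the 127 pairs with a called gap in electronic energy the order is the same in free energy for 105, the other way round for none and too close to call for 22; the count takes in this pair too. Should a further pair of this class come up, carry the gap over from electronic energy to free energy unchanged and allow 0.9 kcal/mol, which covers eight cases of ten; a barrier's own median move, 0.4 kcal/mol, does not exceed a gap's 0.5 kcal/mol; what is counted is what the change of the kind of energy does to a pair's gap, not the error of the harmonic treatment. This pair's gap moves by 0.9 kcal/mol, within the allowance of 0.9 kcal/mol; and the order stands: the lower barrier is the 4-pyridyl member's in electronic energy and in free energy.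

How often such an estimate holds was counted on some computed cases of the class; for further cases it may hold less often.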